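`C[C:8](=O)[C:2](N)=O.CO[CH:9]=[CH2:3]`

On the board we have a carbonyl carbon, C8, that bears a methyl group, bonded directly to a second carbonyl carbon, C2, that bears an amino group, and beside them an alkene whose C9 bears a methoxy group while C3 is a bare methylene end: `C[C:8](=O)[C:2](N)=O.CO[CH:9]=[CH2:3]>>CO[CH:9]([C:2](N)=O)[CH2:3][C:8](C)=O`. Let us walk through the drawing atom by atom. In the product the methoxy group and the amide group share C9, and the methylene carbon C3 is bonded to the ketone carbon C8. The C9-C2 bond forms, and the C3-C8 bond forms. C2-C8 breaks, and C9-C3 drops to a single bond. The two alkene carbons now stand between the two carbonyl carbons of the starting molecule.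

The saddle point and the minima on both sides are optimised at B3LYP-D3(BJ)/def2-SVP. At the saddle point, C9, C2, C8 and C3 form a ring of four atoms. We have two questions for the board. How high is this saddle point? And how far does that number differ from level to level, with these structures kept as they are?

We need a convention for the energies: unless something else is named, an energy here is an electronic energy at B3LYP-D3(BJ)/def2-SVP in the gas phase, and a barrier is counted from the separated molecules. The calculation gives us a barrier in electronic energy above the separated molecules at B3LYP-D3(BJ)/def2-SVP in the gas phase that comes to 45.4 kcal/mol.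

Now we hold these structures as they are. First comes a barrier in electronic energy above the separated molecules at M06-2X/def2-TZVP//B3LYP-D3(BJ)/def2-SVP in the gas phase that comes to 49.4 kcal/mol. Next comes a barrier in electronic energy above the separated molecules at ωB97M-V/def2-TZVP//B3LYP-D3(BJ)/def2-SVP in the gas phase that comes to 49.1 kcal/mol.

Which way does each change of level point, and by how much? In electronic energy in the gas phase, the change from B3LYP-D3(BJ)/def2-SVP to M06-2X/def2-TZVP//B3LYP-D3(BJ)/def2-SVP raises the barrier, counted from the separated molecules, by 4.1 kcal/mol. Taking the levels in the same order, in electronic energy in the gas phase, the change from B3LYP-D3(BJ)/def2-SVP to ωB97M-V/def2-TZVP//B3LYP-D3(BJ)/def2-SVP raises the barrier, counted from the separated molecules, by 3.8 kcal/mol.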